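How do the routes to the E-alkene and the Z-alkene differ in this rearrangement?

What, at the transition state, tells the path to the E-alkene from the path to the Z-alkene? Let us answer that patiently, and begin with the molecule itself, `FC(F)(F)c1cccc([C@H:9]([CH:7]=[CH2:8])[S:4][C:5]#[N:1])c1`. C9 carries three groups besides its hydrogen: the benzene ring with its trifluoromethyl group, a vinyl group made of C7 and the terminal C8, and S4. From S4 the chain runs on to C5, and C5 is triple-bonded to N1. Walk along the atoms from N1 through C5, S4, C9 and C7 to C8, and you have counted six.

Now the two reactions as drawn. One path is `FC(F)(F)c1cccc([C@H:9]([CH:7]=[CH2:8])[S:4][C:5]#[N:1])c1>>FC(F)(F)c1cccc(/[CH:9]=[CH:7]/[CH2:8][N:1]=[C:5]=[S:4])c1`, and the other is `FC(F)(F)c1cccc([C@H:9]([CH:7]=[CH2:8])[S:4][C:5]#[N:1])c1>>FC(F)(F)c1cccc(/[CH:9]=[CH:7]\[CH2:8][N:1]=[C:5]=[S:4])c1`. On both paths N1-C8 forms and S4-C9 breaks. As drawn, C7-C8 drops to a single bond, C9-C7 rises to a double bond, C5-S4 rises to a double bond, and N1-C5 drops to a double bond. The list of bonds gives no way to tell the paths apart. The drawings part at the new double bond between C9 and C7, which is E on one path and Z on the other, and the paths go by those names. At the transition state of each path, the reacting atoms form a ring of six atoms.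

Bond orders are Wiberg bond orders in the IAO basis, at B3LYP-D3(BJ)/def2-SVP. Three things are open. How high does each transition state stand over the shared reactant? At each one, which has come further, N1-C8 or S4-C9? And how do the two products compare with the reactant?

Take the heights first. Unless the sentence names something else, read every energy as electronic energy at ωB97M-V/def2-TZVP on geometries from B3LYP-D3(BJ)/def2-SVP in the gas phase and every barrier as measured from the reactant at its lowest located minimum. In the calculation, going from the Z-alkene path to the E-alkene path lowers the barrier in electronic energy above the reactant at its lowest located minimum at ωB97M-V/def2-TZVP//B3LYP-D3(BJ)/def2-SVP in the gas phase by 3.3 kcal/mol, from 26.0 kcal/mol to 22.7 kcal/mol. The E-alkene path is favoured over the Z-alkene path, of the paths computed.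

Next come the bonds inside the ring, one path at a time. On the first path we look at the two reacting bonds: at the E-alkene transition state, N1-C8 is less advanced than S4-C9. Turning to the other path, at the Z-alkene transition state, N1-C8 is less advanced than S4-C9. As for the place of the saddle point along each path, the transition state is central in both paths. Set side by side, the two paths are about the same in the mean share of their change in bond order that the two forming and breaking bonds have made, the share of its change in bond order that N1-C8 has made, the share of its change in bond order that S4-C9 has made and the synchronicity, all at the transition state.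

The third question takes us to the products, `FC(F)(F)c1cccc(/C=C/CN=C=S)c1` and `FC(F)(F)c1cccc(/C=C\CN=C=S)c1`. For this pair, the reaction energy in electronic energy between the reactant and the product, each at its lowest located minimum at ωB97M-V/def2-TZVP//B3LYP-D3(BJ)/def2-SVP in the gas phase on the Z-alkene path, -5.5 kcal/mol, is higher than that on the E-alkene path, -8.1 kcal/mol.

The calculation holds one other pair of barriers for the two transition states, and there the barrier in electronic energy above the reactant at its lowest located minimum at B3LYP-D3(BJ)/def2-SVP in the gas phase on the E-alkene path, 12.5 kcal/mol, is lower than that on the Z-alkene path, 15.5 kcal/mol.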